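In the dienophile `O=[N+]([O-])/[CH:1]=[CH:3]/C(F)(F)F` each reacting carbon carries a group of its own: C1 bears the nitro group and C3 the trifluoromethyl group. The diene of the methoxy member is `[CH2:8]=[CH:7][C:2](=[CH2:5])OC`, and that of the methyl member is `[CH2:8]=[CH:7][C:2](=[CH2:5])C`. The two dienes differ only in the group on C2, an inner carbon of the diene. C2 itself forms no new bond, yet it stands next to C5, the methylene end that bonds to C1, while C8 at the other end of the diene bonds to C3. The methoxy member is drawn as `CO[C:2]([CH:7]=[CH2:8])=[CH2:5].O=[N+]([O-])/[CH:1]=[CH:3]/C(F)(F)F>>CO[C:2]1=[CH:7][CH2:8][C@@H:3](C(F)(F)F)[C@H:1]([N+](=O)[O-])[CH2:5]1`: C8-C3 forms, C5-C1 forms, and a ring of six atoms closes. In the same step C7-C2 rises to a double bond, while C8-C7, C2-C5 and C3-C1 each drop to a single bond.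

The forecaster reasoned that the methoxy group would be a strong donor at C2 and the methyl group a weak one. It expected the oxygen to put extra density on C5 as the end that would meet C1. It reasoned that this pairing would be reinforced strongly by methoxy and weakly by methyl, which is probably mistaken, since the nitro group makes C3, not C1, the more electrophilic carbon of the dienophile. The forecaster expected the methoxy member to have the lower barrier, with a gap that would reflect the difference between the two donors.

What follows is electronic energy at ωB97M-V/def2-TZVP on geometries from B3LYP-D3(BJ)/def2-SVP in the gas phase, with each barrier counted from the separated molecules, wherever nothing else is named. The members are compared by their exo transition states, and the endo ones are left out. On the order of the two barriers, the blind forecast that the methoxy member would have the lower barrier does not hold: the barrier in electronic energy above the separated molecules at ωB97M-V/def2-TZVP//B3LYP-D3(BJ)/def2-SVP in the gas phase for the methyl member, 11.9 kcal/mol, is lower than that for the methoxy member, 13.4 kcal/mol. As for the size of the gap, the blind forecast of 4.0 kcal/mol for the gap by which the methoxy member would lie below the other, both barriers taken in electronic energy above the separated molecules at ωB97M-V/def2-TZVP//B3LYP-D3(BJ)/def2-SVP in the gas phase, came out 5.5 kcal/mol too large. In the calculation, the barrier in electronic energy above the separated molecules at ωB97M-V/def2-TZVP//B3LYP-D3(BJ)/def2-SVP in the gas phase of the methoxy member lies 1.5 kcal/mol above that of the methyl member. For comparison, the barrier in electronic energy above the separated molecules at B3LYP-D3(BJ)/def2-SVP in the gas phase for the methyl member, 3.9 kcal/mol, is lower than that for the methoxy member, 5.3 kcal/mol.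

Attention now moves to the two transition states. Bond orders are Wiberg bond orders in the IAO basis and charges are IAO charges, at B3LYP-D3(BJ)/def2-SVP. The bond to look at is C5-C1, which closes at C5 next to the varied group, and then C8-C3 at the other end of the diene. The two members are about the same in the share of its change in bond order that C8-C3 has made, the share of its change in bond order that C5-C1 has made, the charge on C8, the charge on C3 and the charge on C1, all at the transition state. The transition state is early in both members. The products are `CO[C:2]1=[CH:7][CH2:8][C@@H:3](C(F)(F)F)[C@H:1]([N+](=O)[O-])[CH2:5]1` for the methoxy member and `C[C:2]1=[CH:7][CH2:8][C@@H:3](C(F)(F)F)[C@H:1]([N+](=O)[O-])[CH2:5]1` for the methyl member, and for these the reaction energy in electronic energy between the separate, relaxed molecules of the two sides at ωB97M-V/def2-TZVP//B3LYP-D3(BJ)/def2-SVP in the gas phase for the methyl member, -55.6 kcal/mol, and that for the methoxy member, -54.9 kcal/mol, are about the same. Of the reacting carbons, C5 stands beside the varied group, and the charge on C5 at the transition state of the methoxy member, -0.33 e, is more negative than that at the transition state of the methyl member, -0.25 e.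

Does the charge on C5 go along with the barrier in this pair?

In this pair the lower barrier in electronic energy above the separated molecules at ωB97M-V/def2-TZVP//B3LYP-D3(BJ)/def2-SVP in the gas phase goes with the less negative charge on C5 at the transition state.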